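`C[CH:7]=[N+:9]=[N-:2].CC[C:5](C)=[S:4]`

We begin with the ring of five reacting atoms in which the bonds change, C7, N9, N2, C5 and S4, and we write the step on the board: `C[CH:7]=[N+:9]=[N-:2].CC[C:5](C)=[S:4]>>CC[C@@:5]1(C)[N:2]=[N:9][C@H:7](C)[S:4]1`. As drawn, from left to right, this step is a 1,3-dipolar cycloaddition of a diazo compound to a thiocarbonyl group. Let us read the drawing slowly. C7 carries a methyl group and one hydrogen; its neighbour N9 bears the formal positive charge and the terminal N2 the formal negative charge. On the other side, C5 carries a methyl and an ethyl group and is double-bonded to S4. Two new bonds close the ring, C7-S4 and N2-C5. C7-N9 drops to a single bond, and S4-C5 drops to a single bond. The drawn product holds a double bond between N2 and N9 and carries no formal charge.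

All of this passes through one saddle point, and yet its barrier can be quoted as several numbers. How high is it? In which kind of energy do we ask, and from which zero do we count? We need a convention for the first number: barriers are counted from the separated molecules; unless something else is named they are given in electronic energy, in the gas phase, at ωB97M-V/def2-TZVP//B3LYP-D3(BJ)/def2-SVP. The calculation gives a 2.5 kcal/mol barrier in electronic energy above the separated molecules at ωB97M-V/def2-TZVP//B3LYP-D3(BJ)/def2-SVP in the gas phase.

What happens when zero-point energy enters? The climb comes out as a 4.2 kcal/mol barrier in electronic energy with zero-point energy above the separated molecules at ωB97M-V/def2-TZVP//B3LYP-D3(BJ)/def2-SVP in the gas phase. And in enthalpy? Our board now carries a 3.4 kcal/mol barrier in enthalpy above the separated molecules at ωB97M-V/def2-TZVP//B3LYP-D3(BJ)/def2-SVP in the gas phase. Then comes the free energy. The free energy of activation is the difference in Gibbs energy between the saddle point and its starting state at a chosen temperature and standard state, the quantity from which a rate constant takes its exponent. With harmonic vibrations we write a 17.7 kcal/mol barrier in free energy (harmonic, 1 atm) above the separated molecules at ωB97M-V/def2-TZVP//B3LYP-D3(BJ)/def2-SVP in the gas phase. What of the low modes? Their treatment brings us to a 17.6 kcal/mol barrier in free energy (low modes after Grimme, 1 atm) above the separated molecules at ωB97M-V/def2-TZVP//B3LYP-D3(BJ)/def2-SVP in the gas phase. The standard state remains, and our final entry in this column is a 15.7 kcal/mol barrier in free energy (low modes after Grimme, 1 M) above the separated molecules at ωB97M-V/def2-TZVP//B3LYP-D3(BJ)/def2-SVP in the gas phase.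

Now the other question: where does the count start? The two partners can form a complex on their way to the saddle point, so we have a second zero. On this count we read a 7.4 kcal/mol barrier in electronic energy above the complex of the two partners at ωB97M-V/def2-TZVP//B3LYP-D3(BJ)/def2-SVP in the gas phase. The same zero also carries a 10.3 kcal/mol barrier in free energy (low modes after Grimme, 1 M) above the complex of the two partners at ωB97M-V/def2-TZVP//B3LYP-D3(BJ)/def2-SVP in the gas phase. Counted from the complex of the two partners the barrier in electronic energy at B3LYP-D3(BJ)/def2-SVP in the gas phase is 6.9 kcal/mol higher than counted from the separated molecules. Keep basis-set superposition in mind: with a double-zeta basis, partners that sit close use each other's basis functions, so the complex and the saddle point both come out a few kcal/mol too low relative to the separated molecules.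

Where does the step lead? The ring closure has a reaction energy in electronic energy between the minima at the two ends of the path at B3LYP-D3(BJ)/def2-SVP in the gas phase that comes to -26.6 kcal/mol. The drawn step has a reaction energy in electronic energy between the minima at the two ends of the path at ωB97M-V/def2-TZVP//B3LYP-D3(BJ)/def2-SVP in the gas phase that comes to -34.3 kcal/mol.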